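`C[C:4](=O)[OH:6].C[C:1](N)=[CH2:2]`

Let us draw the ring of atoms in which the bonds change: C4, C2, C1 and O6, four atoms at the saddle point. The two molecules that enter are `C[C:4](=O)[OH:6]` and `C[C:1](N)=[CH2:2]`. In the acid, C4 is the carbonyl carbon and O6 is the oxygen of the hydroxyl group. In the other partner, C1 carries the methyl and the amino group, and C2 is the methylene end of the double bond. The product is `C[C:4](=O)[CH2:2][C@@:1](C)(N)[OH:6]`.

We read the changes off the drawings. C4-C2 forms, O6-C1 forms, C4-O6 breaks, and C1-C2 drops to a single bond. The hydroxyl group leaves C4 as a whole and arrives on C1, while the acetyl carbon takes hold of C2. We end with a ketone whose neighbouring methylene leads to a carbon bearing methyl, amino and hydroxyl groups.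

The saddle point and the minima on both sides are optimised at B3LYP-D3(BJ)/def2-SVP; every other level is a single point on those geometries. Two questions stand on the board. How high is the barrier of this exchange in a ring of four atoms? And how does the number differ when we change the level?

We fix our convention before any energy appears: what follows is electronic energy at B3LYP-D3(BJ)/def2-SVP in the gas phase wherever nothing else is named, with each barrier counted from the separated molecules.

For the barriers we have the following: on the geometries optimised at B3LYP-D3(BJ)/def2-SVP, the saddle point's and those of the minima on both sides, the barrier in electronic energy above the separated molecules in the gas phase comes to 33.6 kcal/mol at B3LYP-D3(BJ)/def2-SVP, 39.7 kcal/mol at B3LYP/def2-SVP and 39.4 kcal/mol at M06-2X/def2-TZVP.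

Now the shifts against the geometry's own level, in the same order of levels. We start with the level that differs in one term of its name: in electronic energy in the gas phase, the change from B3LYP-D3(BJ)/def2-SVP to B3LYP/def2-SVP//B3LYP-D3(BJ)/def2-SVP raises the barrier, counted from the separated molecules, by 6.1 kcal/mol. Next comes the remaining level on our board: in electronic energy in the gas phase, the change from B3LYP-D3(BJ)/def2-SVP to M06-2X/def2-TZVP//B3LYP-D3(BJ)/def2-SVP raises the barrier, counted from the separated molecules, by 5.8 kcal/mol.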